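The step I want to look at is drawn like this: `CC(C)C[C:9]([C-:3](C#N)[N+:7](C1CC1)=[CH2:4])=[O:2]>>CC(C)C[C:9]1=[C:3](C#N)[N:7](C2CC2)[CH2:4][O:2]1`. Start on the left and see what hangs on each atom that matters. C3 carries the formal minus charge and the cyano group, and it sits between N7 and the carbonyl carbon C9. N7 carries the formal plus charge and a cyclopropyl group, and it is double-bonded to C4, a methylene end. C9 holds the carbonyl oxygen O2 and the isobutyl group. So the atoms O2, C9, C3, N7 and C4 make an open chain, with an oxygen at one end and a methylene carbon at the other.

On the right, those same five atoms make a five-membered ring. Nothing leaves and nothing is added: every atom on the left is there on the right. C4-O2 forms. C3-C9 rises to a double bond, N7-C4 drops to a single bond, and C9-O2 drops to a single bond. Both formal charges are gone in the product. As drawn, from left to right, this step is a ring closure of an acyl azomethine ylide to a 4-oxazoline.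

As someone who makes molecules, I want a figure for what it takes to shut that ring. How high is the saddle point between the open form and the ring? And how much does that figure move from one level of theory to the next? The saddle point and the minima on both sides were optimised at B3LYP-D3(BJ)/def2-SVP. Every other level here is a single point on those same geometries. The level is B3LYP-D3(BJ)/def2-SVP in the gas phase, the energies are given in electronic energy and a barrier is counted from the reactant at its lowest located minimum, unless something else is named.

Before any barrier, I look at what each change of level does to it. Begin with a change of basis set alone. Going from B3LYP-D3(BJ)/def2-SVP to B3LYP-D3(BJ)/def2-TZVP//B3LYP-D3(BJ)/def2-SVP, in electronic energy in the gas phase, moves the barrier, counted from the reactant at its lowest located minimum, by 0.1 kcal/mol: the two values count as about the same. Now change the functional, and take two basis sets in turn. Going from B3LYP-D3(BJ)/def2-SVP to M06-2X/6-311+G(d,p)//B3LYP-D3(BJ)/def2-SVP, in electronic energy in the gas phase, moves the barrier, counted from the reactant at its lowest located minimum, by 0.9 kcal/mol: the two values count as about the same. Keep that functional and swap the basis set. Going from B3LYP-D3(BJ)/def2-SVP to M06-2X/def2-TZVP//B3LYP-D3(BJ)/def2-SVP, in electronic energy in the gas phase, moves the barrier, counted from the reactant at its lowest located minimum, by 0.8 kcal/mol: the two values count as about the same. Two further functionals remain, both on that same basis set. Going from B3LYP-D3(BJ)/def2-SVP to ωB97M-V/def2-TZVP//B3LYP-D3(BJ)/def2-SVP, in electronic energy in the gas phase, lowers the barrier, counted from the reactant at its lowest located minimum, by 1.8 kcal/mol. The last change of level is this one. Going from B3LYP-D3(BJ)/def2-SVP to ωB97X-D/def2-TZVP//B3LYP-D3(BJ)/def2-SVP, in electronic energy in the gas phase, moves the barrier, counted from the reactant at its lowest located minimum, by 0.8 kcal/mol: the two values count as about the same.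

That leaves the height of the saddle point itself, the figure I write in the margin beside a scheme. On the geometries optimised at B3LYP-D3(BJ)/def2-SVP, the saddle point's and those of the minima on both sides, the barrier in electronic energy above the reactant at its lowest located minimum in the gas phase comes to 9.1 kcal/mol at B3LYP-D3(BJ)/def2-SVP, 9.0 kcal/mol at B3LYP-D3(BJ)/def2-TZVP, 10.0 kcal/mol at M06-2X/6-311+G(d,p), 9.9 kcal/mol at M06-2X/def2-TZVP, 7.3 kcal/mol at ωB97M-V/def2-TZVP and 8.3 kcal/mol at ωB97X-D/def2-TZVP.

One more question stays open for me: once the ring is shut, where does it lie relative to the open form? Each level has its own answer, taken in the same order as before. For the step as drawn, the calculation comes to a -6.2 kcal/mol reaction energy between the reactant and the product, each at its lowest located minimum, in electronic energy at B3LYP-D3(BJ)/def2-SVP in the gas phase. Changing the basis set brings a -5.5 kcal/mol reaction energy between the reactant and the product, each at its lowest located minimum, in electronic energy at B3LYP-D3(BJ)/def2-TZVP//B3LYP-D3(BJ)/def2-SVP in the gas phase. With the next functional come a -10.9 kcal/mol reaction energy between the reactant and the product, each at its lowest located minimum, in electronic energy at M06-2X/6-311+G(d,p)//B3LYP-D3(BJ)/def2-SVP in the gas phase and a -11.2 kcal/mol reaction energy between the reactant and the product, each at its lowest located minimum, in electronic energy at M06-2X/def2-TZVP//B3LYP-D3(BJ)/def2-SVP in the gas phase. The remaining two entries are a -12.5 kcal/mol reaction energy between the reactant and the product, each at its lowest located minimum, in electronic energy at ωB97M-V/def2-TZVP//B3LYP-D3(BJ)/def2-SVP in the gas phase and a -11.1 kcal/mol reaction energy between the reactant and the product, each at its lowest located minimum, in electronic energy at ωB97X-D/def2-TZVP//B3LYP-D3(BJ)/def2-SVP in the gas phase.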